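Which bonds are made and broken in this step, and what becomes of its barrier from one kind of calculation to another?

Take the reaction as drawn: `CCc1cccc([C:6]#[N+:1][S-:5])c1.CO[CH:7]=[CH2:3]>>CCc1cccc([C:6]2=[N:1][S:5][CH2:3][C@@H:7]2OC)c1`. The step drawn here, read from left to right, is a 1,3-dipolar cycloaddition of a nitrile sulfide to an alkene.

Two new bonds have to be made: C6-C7 and S5-C3. Nothing has to be broken outright; two multiple bonds each give up one bond order instead. The triple bond C6-N1 becomes a double bond, and C7-C3 drops to a single bond.

Now the partners. One of them, `CCc1cccc([C:6]#[N+:1][S-:5])c1`, is the nitrile sulfide. Its reacting chain runs C6, N1, S5: C6 carries a benzene ring, N1 bears a formal plus charge, and S5 bears a formal minus charge and has no other substituent. The benzene ring also has an ethyl group, meta to C6. The other partner, `[CH2:3]=[CH:7]OC`, is methyl vinyl ether. Its double bond joins C7 and C3. C7 carries one hydrogen and the methoxy group, and C3 is the methylene end. In the drawing, C6 pairs with the methoxy-bearing carbon and S5 pairs with the methylene end.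

The product, `CCc1cccc([C:6]2=[N:1][S:5][CH2:3][C@@H:7]2OC)c1`, holds a new five-membered ring made of C6, N1, S5, C3 and C7. C6 now bears the benzene ring and a double bond to N1, C7 is a stereocentre with its methoxy group and one hydrogen, C3 is a methylene group bonded to S5, and the formal charges are gone.

Counted from the separated molecules: electronic energies, gas phase, geometries from B3LYP-D3(BJ)/def2-SVP throughout. This step's barrier reads 8.3 kcal/mol at B3LYP-D3(BJ)/def2-SVP and 11.7 kcal/mol at B3LYP-D3(BJ)/def2-TZVP, a move by +3.4 kcal/mol. Over 453 steps of the class, computed alike, that change has a median of +3.0 kcal/mol; its middle eight tenths run from +2.2 kcal/mol to +4.1 kcal/mol: this step lies inside that span. The barrier at B3LYP-D3(BJ)/def2-SVP with the class's median added came within 1.1 kcal/mol of the barrier at B3LYP-D3(BJ)/def2-TZVP in eight of ten or more of these steps: allow for as much on a next step of the class. For this step too the sum came within the allowance: 11.3 kcal/mol, 0.4 kcal/mol from its barrier at B3LYP-D3(BJ)/def2-TZVP.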